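Let us list the bonds in `C1CCC(=[S:4])C1.Clc1ccc([C:9](=[O:6])[O:3][OH:1])cc1>>C1CCC(=[S:4]=[O:1])C1.Clc1ccc([C:9]([OH:6])=[O:3])cc1`: S4-O1 and H1-O6 have to form, O1-H1 and O1-O3 have to break. As drawn, from left to right, this step is an oxidation of a thiocarbonyl compound at sulfur to a sulfine (a thiocarbonyl oxide) by a peracid. On the left, S4 is the thiocarbonyl sulfur on a five-membered ring, and the peracid carries O1 with H1 on it, O3 between O1 and C9, and O6 doubly bonded to C9. On the right, O1 is bonded to S4 and the former H1 is bonded to O6. As drawn, C9-O6 drops to a single bond and O3-C9 rises to a double bond.

We located the saddle point and the minima on both sides by optimising at B3LYP-D3(BJ)/def2-SVP, and every other level on our board is a single point on those geometries. Two questions stay open. How high is the saddle point, and what does the whole step release? And how far does each answer differ from level to level?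

What follows is electronic energy at B3LYP-D3(BJ)/def2-SVP in the gas phase wherever nothing else is named, with each barrier counted from the separated molecules. The calculation gives a 3.5 kcal/mol barrier in electronic energy above the separated molecules at B3LYP-D3(BJ)/def2-SVP in the gas phase. For the whole step we write down a reaction energy in electronic energy between the separate, relaxed molecules of the two sides at B3LYP-D3(BJ)/def2-SVP in the gas phase that comes to -37.6 kcal/mol.

Now we swap the basis set. The first swap brings a 3.9 kcal/mol barrier in electronic energy above the separated molecules at B3LYP-D3(BJ)/6-31G(d)//B3LYP-D3(BJ)/def2-SVP in the gas phase. Beside it we note a reaction energy in electronic energy between the separate, relaxed molecules of the two sides at B3LYP-D3(BJ)/6-31G(d)//B3LYP-D3(BJ)/def2-SVP in the gas phase that comes to -35.8 kcal/mol. How far is that barrier from our starting number? In electronic energy in the gas phase, the change from B3LYP-D3(BJ)/def2-SVP to B3LYP-D3(BJ)/6-31G(d)//B3LYP-D3(BJ)/def2-SVP moves the barrier, counted from the separated molecules, by 0.4 kcal/mol, which counts as about the same.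

The second swap brings a 4.2 kcal/mol barrier in electronic energy above the separated molecules at B3LYP-D3(BJ)/def2-TZVP//B3LYP-D3(BJ)/def2-SVP in the gas phase. Beside it we note a reaction energy in electronic energy between the separate, relaxed molecules of the two sides at B3LYP-D3(BJ)/def2-TZVP//B3LYP-D3(BJ)/def2-SVP in the gas phase that comes to -50.5 kcal/mol. And the distance from our starting number? In electronic energy in the gas phase, the change from B3LYP-D3(BJ)/def2-SVP to B3LYP-D3(BJ)/def2-TZVP//B3LYP-D3(BJ)/def2-SVP moves the barrier, counted from the separated molecules, by 0.7 kcal/mol, which counts as about the same.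

Next we hold that last basis set and change the functional, one name at a time. The first new name brings an 8.1 kcal/mol barrier in electronic energy above the separated molecules at PBE0-D3(BJ)/def2-TZVP//B3LYP-D3(BJ)/def2-SVP in the gas phase. For the whole step we now write a reaction energy in electronic energy between the separate, relaxed molecules of the two sides at PBE0-D3(BJ)/def2-TZVP//B3LYP-D3(BJ)/def2-SVP in the gas phase that comes to -51.1 kcal/mol. Once more we mark the distance on the board: in electronic energy in the gas phase, the change from B3LYP-D3(BJ)/def2-SVP to PBE0-D3(BJ)/def2-TZVP//B3LYP-D3(BJ)/def2-SVP raises the barrier, counted from the separated molecules, by 4.6 kcal/mol.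

Two names remain. The calculation now yields a 14.2 kcal/mol barrier in electronic energy above the separated molecules at ωB97M-V/def2-TZVP//B3LYP-D3(BJ)/def2-SVP in the gas phase. Next to it goes a reaction energy in electronic energy between the separate, relaxed molecules of the two sides at ωB97M-V/def2-TZVP//B3LYP-D3(BJ)/def2-SVP in the gas phase that comes to -49.2 kcal/mol. In electronic energy in the gas phase, the change from B3LYP-D3(BJ)/def2-SVP to ωB97M-V/def2-TZVP//B3LYP-D3(BJ)/def2-SVP raises the barrier, counted from the separated molecules, by 10.7 kcal/mol.

The last name on our list brings a 14.3 kcal/mol barrier in electronic energy above the separated molecules at ωB97X-D/def2-TZVP//B3LYP-D3(BJ)/def2-SVP in the gas phase. Next to it goes a reaction energy in electronic energy between the separate, relaxed molecules of the two sides at ωB97X-D/def2-TZVP//B3LYP-D3(BJ)/def2-SVP in the gas phase that comes to -50.7 kcal/mol. In electronic energy in the gas phase, the change from B3LYP-D3(BJ)/def2-SVP to ωB97X-D/def2-TZVP//B3LYP-D3(BJ)/def2-SVP raises the barrier, counted from the separated molecules, by 10.8 kcal/mol.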